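Bonds to make and break in `C[C:4]1=[CH:3][CH:7]=[CH:8][C@@H:9]1[SiH3:6]>>C[C@@:4]1([SiH3:6])[CH:3]=[CH:7][CH:8]=[CH:9]1`: Si6-C4 has to form and Si6-C9 has to break. As drawn, from left to right, this step is a [1,5]-sigmatropic shift of a silyl group around a cyclopentadiene ring.

The reactant is a five-membered carbon ring with a methyl group and a silyl group on neighbouring ring atoms. C4 carries the methyl group, and C9 carries the silyl group, whose silicon is Si6, along with one hydrogen. As drawn, C9 is the one saturated ring carbon. The other four ring atoms, C4, C3, C7 and C8, make up the two ring double bonds, C4-C3 and C7-C8, and the single bond C3-C7 joins these two. C8 links back to C9 through the single bond C9-C8, and C9 is also bonded directly to C4, which closes the ring. C3, C7 and C8 carry one hydrogen each. Si6 carries three hydrogens, which stay on it through the step, and its one bond to the ring is Si6-C9. The methyl group stays on C4.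

The ring double bonds have to change places as well. C4-C3 drops to a single bond, and C7-C8 drops to a single bond. C3-C7 rises to a double bond, and C9-C8 rises to a double bond.

In the product, C4 is the saturated ring carbon and bears both the methyl group and Si6. C9 now bears one hydrogen and belongs to the new double bond C9-C8.

Barriers from the reactant at its lowest located minimum, in electronic energy, in the gas phase, on geometries optimised at B3LYP-D3(BJ)/def2-SVP. From B3LYP-D3(BJ)/def2-SVP to ωB97M-V/def2-TZVP this step's barrier goes from 15.3 kcal/mol to 13.6 kcal/mol: by -1.7 kcal/mol. Eight of ten of the 212 steps of its class computed alike show a move between -2.6 kcal/mol and -1.3 kcal/mol, with a median of -1.7 kcal/mol: this step lies inside that span. What to allow for on a next step of this class computed alike: 0.9 kcal/mol around the barrier at B3LYP-D3(BJ)/def2-SVP with the class's median added, as in eight of ten or more of these steps. On this step itself 15.3 kcal/mol with the median added gives 13.6 kcal/mol, 0.0 kcal/mol from the 13.6 kcal/mol at ωB97M-V/def2-TZVP: within that allowance.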